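The step as drawn: `[Rh+2:4]<-1<-2<-3<-4(<-[c]5(C)[c]1([c]4(C)[c-]2([c]35C)C)C)([O:1]C(=[O:6])C(C)(C)C)<-[n:3]1c2c(c(C)cc(C)n2)c(=O)[nH]c1-c1cc(OC)c(OC)c[cH:5]1>>[Rh+2:4]1<-2<-3<-4<-5(<-[n:3]6c7nc(C)cc(c7c(=O)[nH]c6-c6cc(OC)c(OC)c[c:5]61)C)(<-[c]1(C)[c]5(C)[c]2(C)[c]4([c-]31C)C)<-[O:1]=C(C(C)(C)C)[OH:6]`. Start at the far end, on the benzene ring with its pair of methoxy groups. Walk round that ring to C5, which carries H5. The ring carbon next to C5 is bonded to a carbon of the fused bicycle, and that carbon is bonded to N3. N3 belongs to a ring with a carbonyl group and a nitrogen bearing hydrogen, fused to a methylated pyridine ring, and from N3 the walk reaches Rh4. At the start Rh4 holds pentamethylcyclopentadienyl and pivalate. Behind geometries and energies stands a neural network potential named OrbMol v2. Arrows mark atoms through which ligands lend electrons to the metal, and arrows from neighbouring carbons stand together for one side-on hold. At the start C5 is within reach of Rh4, a contact that is not drawn. O1 and O6 share the carboxylate carbon of the pivalate; O1 sits on Rh4, and O6 carries a double bond to that carbon and nothing else. What happens here is a carbon-hydrogen cleavage at rhodium in which a bound carboxylate takes the hydrogen. As drawn, Rh4-C5 and H5-O6 form, and C5-H5 breaks. This is a single step of the cycle, from a complex treated as formed. The system bears a single positive charge overall, and the counterion was left out. The forecaster had the structures, the kind of step and a remark on the starting form, and no number.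

The forecaster reasoned that the electron-rich methylated ring and the overall positive charge left the metal electrophilic, able to draw electron density from the arene while N3 held the aryl group in place. It took the start as already organised, with O6 free to swing towards H5, and judged that little reorganisation was needed. The methoxy group para to C5 enriched that carbon and the pivalate was a fairly strong base, and it counted both as help at the saddle point, with some strain from the fused heterocycle and crowding by the ring methyls offsetting this slightly. It therefore settled on a modest barrier. At the saddle point it pictured the hydrogen as roughly shared, with C5-H5 stretched well beyond a normal bond yet unbroken and Rh4-C5 almost at its final length. For the final form it weighed a strong metal-aryl bond against the lost charge-stabilised metal-carboxylate bond, with neutral pivalic acid left on the metal through its carbonyl oxygen. Those terms nearly cancelled, and it looked for roughly thermoneutral, slightly downhill energetics.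

Now the calculation, starting with the hydrogen. C5-H5 is 1.09 Å in the starting form and 1.34 Å at the top of the barrier. For C5-H5 at the transition state the guess, 1.34 Å, equals what was computed. H5-O6 runs from 1.31 Å at the top of the barrier to 0.98 Å in the final form. At the top of the barrier the angle C5-H5-O6 comes to 164°. Then the metal and its new carbon. Rh4-C5 comes to 2.24 Å at the top of the barrier, against 2.64 Å in the starting form and 2.04 Å in the final form. On Rh4-C5 in the transition state the forecaster gave 2.19 Å, which is 0.05 Å too short. Rh4-N3 stands at 2.13 Å at the top of the barrier, against 2.14 Å in the starting form and 2.11 Å in the final form. Rh4-O1 runs from 2.05 Å through 2.10 Å at the top of the barrier to 2.18 Å. At the top of the barrier the angle N3-Rh4-C5 is 76°, in the final form 78°, and the angle O1-Rh4-C5 is 100° at the top of the barrier.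

Energies next. OrbMol v2 was fitted to ωB97M-V/def2-TZVPD, and a small network trained at that level on similar steps corrected the electronic energies. Electronic energies hold no zero-point energy, while a hydrogen moves in this step. Gas-phase electronic energy is meant, measured from the starting minimum. The calculation shows an 8.2 kcal/mol barrier. The barrier rests on a single starting conformer. The barrier counts from the form with a free carboxylate arm, not from the chelate. For the barrier the forecast was 11.0 kcal/mol, 2.8 kcal/mol too high. Counted from the start, the final form is 7.5 kcal/mol lower. The same ledger lists 15.7 kcal/mol for the reverse step. On end minus start the forecaster named -1.0 kcal/mol, which is 6.5 kcal/mol too high.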